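Let us put `C/[N:8]=[N+:2](\[C:9]#N)[N-:6]C` on the board and read what is drawn. N2 sits in the middle and carries a formal positive charge. It has three neighbours: N8, to which it is doubly bonded and which bears a methyl group; N6, which bears a formal negative charge and a methyl group of its own; and C9, the carbon of the cyano group. On the other side of the arrow we write `C/[N:8]=[N:2]/[N:6](C)[C:9]#N`. Here the formal charges are gone, N2 keeps only its two nitrogen neighbours, and the cyano group stands on N6 beside the methyl group.

So the bookkeeping is short. N6-C9 forms. N2-C9 breaks. The cyano carbon moves from the central nitrogen to the one next to it, and N2, N6 and C9 are the reacting atoms, which form a ring of three atoms at the transition state.

What do we want to know? How high is the climb for such a shift? Where on the way does the transition state lie? Does the path run through in one go, or is there a pause? And where do the two bonds of C9 stand at a given point of the path?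

Two conventions go up in the corner of the board. For the bonds, charges are IAO charges and bond orders are Wiberg bond orders in the IAO basis. For the energies, unless something else is named, an energy here is an electronic energy at B3LYP-D3(BJ)/def2-SVP in the gas phase, and a barrier is counted from the minimum at the reactant end of the path.

Now we walk along the path from the reactant end, and we keep our eyes on C9 and its two nitrogen partners. In the calculation, at 3% of the stretch of the path in which the bonds change the electronic energy at B3LYP-D3(BJ)/def2-SVP in the gas phase is 25.0 kcal/mol above the minimum at the reactant end of the path, with N6-C9 at 1.95 Å (bond order 0.13), N2-C9 at 1.40 Å (0.99).

Next we ask for the top. On the location, the transition state comes at 36% of the stretch of the path in which the bonds change. And judged by how far the bond changes have come, the transition state is early. The height of that saddle point comes out as a barrier of 36.7 kcal/mol in electronic energy above the minimum at the reactant end of the path at B3LYP-D3(BJ)/def2-SVP in the gas phase. On the same geometries, the second method yields a barrier of 37.4 kcal/mol in electronic energy above the minimum at the reactant end of the path at ωB97M-V/def2-TZVP//B3LYP-D3(BJ)/def2-SVP in the gas phase.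

What about a pause on the way? According to the computed profile, the path runs in one stage.

For the two bonds we have a marker each. For the new bond, N6-C9 is half changed at 40% of the stretch of the path in which the bonds change. For the old one, N2-C9 is half changed at 56% of that stretch.

That leaves one place where we want to see the triangle itself, beyond the saddle point, where C9 sits between its two nitrogens. We look again at both distances from C9 and at both bond orders: at 49% of the stretch of the path in which the bonds change the electronic energy at B3LYP-D3(BJ)/def2-SVP in the gas phase is 33.9 kcal/mol above the minimum at the reactant end of the path, with N6-C9 at 1.56 Å (bond order 0.74), N2-C9 at 1.53 Å (0.61).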